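A forecaster could see the two drawn structures and the list of bonds that change, and it could see the level and the medium; it could not see a single number of the calculation. The step as drawn is `CCO[C:6]1=[CH:8][C@@H:4]([Si:3](C)(C)C)[CH:9]=[CH:5]1>>CCO[C:6]1=[CH:5][C@H:9]([Si:3](C)(C)C)[CH:4]=[CH:8]1`. The ring has five carbons. Going round it, they are C6, C8, C4, C9 and C5. The ethoxy group stands on C6 at both ends of the step. The trimethylsilyl group starts on C4, the saturated ring carbon, and ends on C9, the ring neighbour of C4. Si3-C4 breaks and Si3-C9 forms. The double bonds move round the ring to make this possible: C4-C8 and C5-C6 rise to double bonds, while C9-C5 and C6-C8 drop to single bonds. To a synthetic chemist, this is a silyl group walking one carbon round a ring.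

The forecaster reasoned that silicon would be a good migrating group. It argued that silicon's long and polarizable bonds to carbon should let it carry positive charge and let the ring carry negative charge. It pictured the silicon bridging C4 and C9 at the top of the climb. The forecaster thought the ethoxy group on C6 should mildly help the ring with that negative charge. It judged that the barrier should sit slightly below that of the same ring without the ethoxy group.

The forecaster pictured reactant and product as mirror images through C6. It reasoned that the transition state should be symmetric, with the silicon over the midpoint between C4 and C9. The forecaster assumed that a bridging silicon would stretch each partial bond beyond a normal silicon-carbon single bond. It expected one and the same length for the breaking and the forming bond. It concluded that the transition state would be central because the two sides would be mirror images.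

Now to the optimised structures, beginning with the silicon as it sits on the ring. The calculation has Si3-C4 at 1.93 Å at the reactant end of the path. The same bond then comes in with Si3-C4 at 2.21 Å at the transition state, and the forecast of 2.35 Å for Si3-C4 was 0.14 Å too long, which counts as a hit. On the other side of the silicon, the new bond stands with Si3-C9 at 2.20 Å; the forecast of 2.35 Å for Si3-C9 was 0.15 Å too long, which counts as a hit. The finished bond comes to Si3-C9 at 1.93 Å at the product end of the path.

Lengths are one way to follow a bond, and bond orders are another. For what comes next, the charges are IAO charges and the bond orders are of Wiberg's kind, in the IAO basis, at B3LYP-D3(BJ)/def2-SVP. The two silicon bonds carry an Si3-C4 bond order of 0.38 at the transition state and an Si3-C9 bond order of 0.39. The ring bonds that end up double carry a C4-C8 bond order of 1.36 and a C5-C6 bond order of 1.38. The ring bonds that end up single carry a C9-C5 bond order of 1.32 and a C6-C8 bond order of 1.36.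

Where does the charge sit along the way? On silicon the calculation has Si3 with a charge of 1.12 e at the reactant end of the path and Si3 with a charge of 1.12 e at the transition state. The ring carbon where the silicon starts has C4 with a charge of -0.36 e at the reactant end of the path and C4 with a charge of -0.23 e at the transition state. The ring carbon that receives it has C9 with a charge of -0.15 e at the reactant end of the path and C9 with a charge of -0.24 e at the transition state.

How far has each silicon bond come at the top of the path? Si3-C4 has covered 52% of the way to its product bond order, and Si3-C9 has covered 49% of the way to its product bond order. On average the two forming and breaking bonds stand at 50% of their change in bond order, and the blind forecast that the transition state would be central holds: the transition state is central. Si3-C4 and Si3-C9 are about equally far along at the transition state. Along the path the bonds change in one stage.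

That leaves the number anyone planning around this step wants: how high is the climb? For the energies, the level is ωB97M-V/def2-TZVP//B3LYP-D3(BJ)/def2-SVP in the gas phase and the energies are given in electronic energy, unless something else is named; a barrier is counted from the minimum at the reactant end of the path. The step as a whole comes to a -2.4 kcal/mol reaction energy in electronic energy between the minima at the two ends of the path at ωB97M-V/def2-TZVP//B3LYP-D3(BJ)/def2-SVP in the gas phase. Two solvents give a check on the medium. Going from the gas phase to the SMD (solvation model based on density) continuum model of toluene at B3LYP-D3(BJ)/def2-SVP, in electronic energy, moves the barrier, counted from the reactant at its lowest located minimum, by 0.1 kcal/mol, which counts as about the same. Going from the gas phase to the SMD (solvation model based on density) continuum model of acetonitrile at B3LYP-D3(BJ)/def2-SVP, in electronic energy, moves the barrier, counted from the reactant at its lowest located minimum, by 0.6 kcal/mol, which counts as about the same. Last comes the climb itself. On the geometries optimised at B3LYP-D3(BJ)/def2-SVP, the saddle point's and those of the minima on both sides, the barrier in electronic energy above the minimum at the reactant end of the path in the gas phase comes to 14.7 kcal/mol at B3LYP-D3(BJ)/def2-SVP, 15.6 kcal/mol at B3LYP/6-31G(d), 14.7 kcal/mol at B3LYP-D3(BJ)/6-31G(d), 15.0 kcal/mol at ωB97X-D/def2-SVP and 13.6 kcal/mol at ωB97M-V/def2-TZVP. The blind forecast of 14.5 kcal/mol for the barrier in electronic energy above the minimum at the reactant end of the path at ωB97M-V/def2-TZVP//B3LYP-D3(BJ)/def2-SVP in the gas phase was 0.9 kcal/mol too high, which counts as a hit.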